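The reactant is an open chain: an imine carbon carries a primary amide group and a vinyl arm that ends in a hydroxyl group. In the product the amide group sits on the hydroxyl-bearing carbon, and the rest of the chain is drawn as a ketenimine.

`[H]/[N:6]=[C:2]([C:8](N)=O)/[CH:1]=[CH:5]/O>>N[C:8](=O)[CH:5](O)[CH:1]=[C:2]=[NH:6]`

One bond forms, C8-C5, and one breaks, C8-C2; the amide group migrates along the carbon chain.

The Wiberg bond orders (IAO basis, at B3LYP-D3(BJ)/def2-SVP) of the bonds that change, each at the reactant end of the path, at the transition state and at the product end: C8-C5 0.00, 0.33, 0.91; C8-C2 0.93, 0.38, 0.00; C2-C1 1.11, 1.50, 1.76; C2-N6 1.81, 1.92, 2.11; C5-C1 1.71, 1.24, 0.99.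

C8-C2 ties the amide carbonyl carbon to the imine carbon, and C8-C5 ties that same carbonyl carbon to the carbon that bears the hydroxyl group. In the calculation, of the bonds that form or break, C8-C2, which breaks, has come furthest at the transition state, 60% of its change in bond order, and C8-C5, which forms, least, 37%.

The synchronicity at the transition state is 0.76: it is counted only over the bonds that form or break (C8-C5 and C8-C2), not over those that only change their order, and 1 would mean that all of them have gone through the same share of their change in bond order.

Atom by atom, the IAO charge, at B3LYP-D3(BJ)/def2-SVP, in e at the reactant end of the path, the transition state, the product end: C8 0.40, 0.30, 0.41; C2 0.12, 0.17, 0.22; C1 -0.23, -0.27, -0.29; C5 0.10, 0.11, 0.06; N6 -0.44, -0.41, -0.36.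

C8 is the carbonyl carbon of the migrating amide group, bonded to its own oxygen and nitrogen at both ends of the path, and it is the one atom at which both C8-C2 and C8-C5 end. On this atom the computed charges show an extreme at the saddle point: C8 is more negative at the transition state than at either end of the path: by 0.10 e than at the reactant end, by 0.11 e than at the product end.

Reactant end of the path, transition state, product end: in that order, the sum of the Wiberg orders of the changing bonds that end at one atom: C8 (C8-C5 and C8-C2): 0.93, 0.71, 0.91, the transition state's the lowest of the three.

Of every 100 labelled atoms, in the steps computed for this set as this one was, that have two or more changing bonds and are more negative at the transition state than at either end of the path, the sum of these bonds' orders is lowest at the transition state, by 0.10 or more against both ends, in 95, neither lowest nor highest by that much in 5, and highest in 0; C8 is one of the 95 with the lowest sum at the transition state.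

For the passage of the amide group from the imine carbon to the hydroxyl-bearing carbon, the calculation gives a 75.8 kcal/mol barrier in electronic energy above the minimum at the reactant end of the path at ωB97M-V/def2-TZVP//B3LYP-D3(BJ)/def2-SVP in the gas phase.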